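The question: how high is the barrier of the step `c12CC[C@@H]([N:3]3CC4(CCN(CC4)C(Cc4ccc(cn4)CC)=O)C3)c1ccc(c2)-c1ncccn1.C[CH2:8][Br:5]>>n1c(nccc1)-c1cc2CC[C@H](c2cc1)[N+:3]1([CH2:8]C)CC2(C1)CCN(CC2)C(=O)Cc1ccc(CC)cn1.[Br-:5]`, and how long are the two changing bonds at its transition state?

The forecaster reasoned that two neutral partners would become a separated pair of charges. It reasoned that only the attraction within the pair and the polarizability of the large substrate would ease that separation. The forecaster thought N3 would stay a good nucleophile in its four-membered ring. It expected the branched carbon on N3 to press against the incoming ethyl group. The methyl group on C8 should raise the barrier further. Bromide should help as a good leaving group. The large aromatic substrate should spread the charge developing on nitrogen and lower the barrier somewhat. The forecaster guessed one figure for the barrier from these costs and helps. It pictured a late transition state. It expected C8-Br5 to be clearly stretched from its normal length. It expected N3-C8 to be clearly advanced yet longer than its final value.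

What happens here is a displacement of halide from an alkyl halide by a tertiary amine.

In the reactants, N3 is a neutral nitrogen bonded to three carbons, and C8 is a methylene carbon bonded to a methyl group and to Br5. In the products, N3 bears four carbons and a formal positive charge, and Br5 stands apart as bromide. N3-C8 is the new bond, and C8-Br5 is lost.

The geometries and energies were taken from OrbMol v2 (a neural network potential). In what comes next, gas-phase free energy (1 atm, 298 K, low modes treated after Grimme) is meant, measured from the complex of the two partners, where nothing else is named.

The climb for this step comes out as a barrier of 34.4 kcal/mol. The blind guess of 27.0 kcal/mol for the barrier came out 7.4 kcal/mol too low. A single initial conformer lies behind the barrier.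

The three reacting atoms make an angle N3-C8-Br5 of 157° at the saddle. For the two changing bonds, GFN2-xTB provided charges and Wiberg bond orders. The computed structure shows a bond order of 0.32 for N3-C8 in the transition structure and a bond order of 0.55 for C8-Br5. The substrate has given up charge at the saddle point, and the bromoethane has taken up charge at the saddle point.

Now the distances, with the new bond taken up here. The product shows N3-C8 at 1.51 Å at the path's end, and the saddle point shows N3-C8 at 2.04 Å at the transition state. The forecast of 2.02 Å for N3-C8 proved 0.02 Å too short.

The bond to bromine comes next. The reactant has C8-Br5 at 1.95 Å at the reactant end, and the saddle point has C8-Br5 measuring 2.53 Å at the transition state. The forecast of 2.55 Å for C8-Br5 was 0.02 Å too long. The potential imitates ωB97M-V in def2-TZVPD.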